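At first sight the forecaster thought of a cationic electrocyclic ring closure, a protonated divinyl ketone joining its two alkene ends.

Drawn out for my own use, the reactant is `[OH+]=C([CH:3]=[CH2:6])[C:1](OC(F)(F)F)=[CH2:5]`. The carbon bearing the protonated oxygen carries two arms. One arm is the alkene from C3 to C6, and the other is the alkene from C1 to C5, with the trifluoromethoxy group on C1. Both C5 and C6 are methylene ends. The product `OC1=[C:1](OC(F)(F)F)[CH2:5][CH2:6][CH+:3]1` has a five-membered ring. In that drawing the formal charge sits on C3, and the ring carbon bearing the hydroxy group is double-bonded to C1. C6-C5 forms, C6-C3 drops to a single bond, C1-C5 drops to a single bond, and the carbon-oxygen bond of the protonated carbonyl drops to a single bond.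

Back to the forecast. The forecaster reasoned that the charge spread over the open chain would collapse onto a three-carbon allyl part of the ring, and, mistakenly, that the hydroxy group would stabilize it strongly; that group sits on the middle carbon of the allyl part, where its lone pair cannot directly share the charge. The forecaster expected an appreciably exothermic closure, since a new bond would form and the new cation would be well delocalized. The trifluoromethoxy group was thought to be the only perturbation. Its oxygen lone pair might help the closure, but the trifluoromethyl group on that oxygen should withdraw by induction, so the net help would be moderate. The forecaster inferred its barrier from those two things, a clean closure and a moderately helpful group.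

The forecaster pictured the new C6-C5 bond as still stretched at the transition state, with the end carbons only partly pyramidalized. The group on C1 should leave the geometry of that forming bond alone, since it would sit on an internal carbon. The forecaster judged the transition state central. Exothermicity should pull it somewhat early, while the bond would have to form substantially before the allyl stabilization became available.

Now the calculation, energies before geometry. A note to self for everything below: what follows is electronic energy at ωB97M-V/def2-TZVP on geometries from B3LYP-D3(BJ)/def2-SVP in the gas phase wherever nothing else is named, with each barrier counted from the reactant at its lowest located minimum. On the shape of the route from ring-open cation to ring, the path runs in one stage. Between the two ends of the step the calculation places a reaction energy in electronic energy between the separate, relaxed molecules of the two sides at ωB97M-V/def2-TZVP//B3LYP-D3(BJ)/def2-SVP in the gas phase that comes to -16.5 kcal/mol.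

Next, the height of the climb. Going from the gas phase to the SMD (solvation model based on density) continuum model of toluene at B3LYP-D3(BJ)/def2-SVP, in electronic energy, lowers the barrier, counted from the reactant at its lowest located minimum, by 1.9 kcal/mol. The second medium goes the same way in sign: going from the gas phase to the SMD (solvation model based on density) continuum model of acetonitrile at B3LYP-D3(BJ)/def2-SVP, in electronic energy, lowers the barrier, counted from the reactant at its lowest located minimum, by 3.4 kcal/mol.

Back in the gas phase, the spread over functionals is worth keeping in one place. Keeping the structures of the saddle point and of the minima on both sides as B3LYP-D3(BJ)/def2-SVP gave them, the barrier in electronic energy above the reactant at its lowest located minimum in the gas phase is 19.1 kcal/mol at B3LYP-D3(BJ)/def2-SVP, 17.9 kcal/mol at B3LYP-D3(BJ)/def2-TZVP, 19.1 kcal/mol at M06-2X/6-31G(d), 15.3 kcal/mol at PBE0-D3(BJ)/def2-TZVP and 18.1 kcal/mol at ωB97M-V/def2-TZVP. The blind forecast of 14.0 kcal/mol for the barrier in electronic energy above the reactant at its lowest located minimum at ωB97M-V/def2-TZVP//B3LYP-D3(BJ)/def2-SVP in the gas phase came out 4.1 kcal/mol too low.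

Geometry now, with the new bond as the obvious thing to look at. The product end of the path carries a C6-C5 distance of 1.54 Å at the product end of the path. The transition state has a C6-C5 distance of 2.23 Å at the transition state. The forecast of 2.15 Å for C6-C5 came out 0.08 Å too short, which counts as a hit.

How far has everything moved by the saddle point? A definition for later reference: the charges are IAO charges and the bond orders are of Wiberg's kind, in the IAO basis, at B3LYP-D3(BJ)/def2-SVP. The two closing carbons start with -0.14 e on C6 at the reactant end of the path and -0.22 e on C5. The transition state puts -0.15 e on C6 at the transition state and -0.24 e on C5. Three of the bonds in play stand as follows at the same point: C6-C5 with a bond order of 0.39, C6-C3 with a bond order of 1.46 and C1-C5 with a bond order of 1.43. For the new bond, C6-C5 has made 36% of its change in bond order. As for where the saddle point sits along the path, the blind forecast that the transition state would be central does not hold: the transition state is early.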